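`C/[N:7]=[CH:1]/[O:3][c:9]1ccccn1`

A methyl group sits on N7, a single hydrogen on C1, and a pyridine ring on O3, joined through its carbon C9, in the reaction drawn as `C/[N:7]=[CH:1]/[O:3][c:9]1ccccn1>>C[N:7]([CH:1]=[O:3])[c:9]1ccccn1`. As drawn, from left to right, this step is a Chapman rearrangement. The reactant `C/[N:7]=[CH:1]/[O:3][c:9]1ccccn1` is a formimidate. N7 holds two neighbours, the methyl carbon and C1, and is doubly bonded to C1. C1 bears the hydrogen, that double bond and a single bond to O3. O3 is singly bonded to both C1 and C9. The pyridine ring has six atoms, five carbons and one nitrogen. C9 is the ring carbon directly next to the ring nitrogen, and O3 is its one partner outside the ring. The other ring positions carry hydrogen alone, and no atom in the molecule bears a formal charge. O3 and N7 stand on the same carbon, so C1 is the one atom that separates the two heteroatoms between which C9 changes partner. Four bonds change in this step. C9-N7 forms. C9-O3 breaks. O3-C1 rises to a double bond. C1-N7 drops to a single bond. The ring itself keeps all of its bonds, as do the methyl group and the hydrogen on C1. The product `C[N:7]([CH:1]=[O:3])[c:9]1ccccn1` is a formamide: N7 now bears the methyl group, the pyridine ring and the formyl carbon C1, and O3 is a carbonyl oxygen bonded to C1 alone. On geometries from B3LYP-D3(BJ)/def2-SVP throughout: electronic energies in the gas phase, with barriers from the reactant at its lowest located minimum. From B3LYP-D3(BJ)/def2-SVP to B3LYP-D3(BJ)/def2-TZVP this step's barrier goes from 40.0 kcal/mol to 39.1 kcal/mol: by -0.9 kcal/mol. Over 117 steps of the class, computed alike, that change has a median of -0.5 kcal/mol; its middle eight tenths run from -1.8 kcal/mol to +0.1 kcal/mol: this step lies inside that span. The class's median move, -0.5 kcal/mol, is small: what counts on a next step of this class computed alike is the allowance: the barrier at B3LYP-D3(BJ)/def2-SVP with the median added came within 1.3 kcal/mol of the barrier at B3LYP-D3(BJ)/def2-TZVP in eight of ten or more of these steps. For this step the sum is 39.5 kcal/mol and the barrier at B3LYP-D3(BJ)/def2-TZVP 39.1 kcal/mol: 0.4 kcal/mol apart, within the allowance; taken as it is, the barrier at B3LYP-D3(BJ)/def2-SVP misses that at B3LYP-D3(BJ)/def2-TZVP by 0.9 kcal/mol; this step is itself among the 117 steps counted.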